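`[CH2:8]=[CH:1][CH:3]=[CH2:5].c1ccc([C:7](c2ccccc2)=[S:9])cc1`

Question: which bonds change in this step, what does its barrier come to in two kinds of calculation, where does the step stand in its class, and what allowance does a next step of that class need?

Two phenyl groups sit on C7, the thiocarbonyl carbon, whose other partner is S9 through a double bond, and the reacting ends of the diene, C8 and C5, are plain methylene ends, in the reaction `[CH2:8]=[CH:1][CH:3]=[CH2:5].c1ccc([C:7](c2ccccc2)=[S:9])cc1>>c1ccc([C:7]2(c3ccccc3)[CH2:8][CH:1]=[CH:3][CH2:5][S:9]2)cc1`. As drawn, from left to right, this step is a hetero-Diels-Alder reaction of a diene with a thiocarbonyl compound.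

The diene is an open chain of four carbons, with double bonds between C8 and C1 and between C3 and C5, joined by the single bond C1-C3. C1 and C3 each carry one hydrogen and no other group. The thiocarbonyl compound brings its two reacting atoms as one double bond, C7-S9, and C7 bears no hydrogen. Two bonds form: C8-C7 joins a methylene end of the diene to the thiocarbonyl carbon, and C5-S9 joins the other methylene end to sulfur. C7-S9 drops to a single bond. C8-C1 drops to a single bond, C3-C5 drops to a single bond, and C1-C3 rises to a double bond. What is new is a six-membered ring of one sulfur and five carbons, with its one double bond at C1-C3. C7 now bears two phenyl groups, C8 and S9, and S9 now bears C7 and C5.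

Geometries from B3LYP-D3(BJ)/def2-SVP; on them electronic energies in the gas phase, barriers from the separated molecules. This step's barrier is 23.0 kcal/mol at B3LYP/def2-SVP and 9.5 kcal/mol at B3LYP-D3(BJ)/def2-SVP: it moves by -13.5 kcal/mol. Over 148 steps of the class, computed alike, that change has a median of -12.4 kcal/mol; its middle eight tenths run from -14.7 kcal/mol to -9.6 kcal/mol: this step lies inside that span. On a next step computed alike the B3LYP/def2-SVP barrier and the class's median together estimate the barrier that B3LYP-D3(BJ)/def2-SVP would give, allowance 2.8 kcal/mol: in the class itself that held for eight of ten or more of the steps. Taken as it is, this step's barrier at B3LYP/def2-SVP misses the one at B3LYP-D3(BJ)/def2-SVP by 13.5 kcal/mol; with the median added it reads 10.6 kcal/mol and misses by 1.1 kcal/mol: within the allowance. This step is one of the 148 steps counted.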